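`C[Si](C)(C)/[CH:2]=[CH:8]/[CH2:4][B:7](F)F>>C[Si](C)(C)[C@H:2]([CH:8]=[CH2:4])[B:7](F)F`

`CO/[CH:2]=[CH:8]/[CH2:4][B:7](F)F>>CO[C@@H:2]([CH:8]=[CH2:4])[B:7](F)F`

The two reactions drawn here belong to one class: read from left to right, each is a 1,3-borotropic shift of an allylboron compound.

The single change between the two structures is the group on C2: a trimethylsilyl group, bound through silicon, in the trimethylsilyl member, and a methoxy group, bound through oxygen, in the methoxy member. Everything else is common to the two reactants. Each is a three-carbon chain C2, C8, C4 with a double bond between C2 and C8, drawn trans, and a methylene end at C4; that methylene carries B7, a boron atom bearing two fluorines. Each reaction joins boron to the other end of the chain: the B7-C2 bond forms and the B7-C4 bond breaks. Within the chain, C8-C2 drops to a single bond and C4-C8 rises to a double bond. The changed group stands directly on a reacting atom, C2, the carbon that receives boron, and it stays bound to C2 throughout the drawn change. Each product is again an allylboron compound: C4 is now the terminal methylene of a vinyl group, and C2 is a stereocentre bearing hydrogen, B7, the vinyl carbon C8 and the group, trimethylsilyl in the one product and methoxy in the other.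

A barrier means, for both members, the height above the reactant at its lowest located minimum; both kinds of energy are computed on one set of geometries, optimised at B3LYP-D3(BJ)/def2-SVP, with the harmonic frequencies from there; every barrier below is computed at B3LYP-D3(BJ)/def2-SVP in the gas phase; two barriers that lie 1.0 kcal/mol or less apart count as too close to call; a zero-point-corrected energy holds the electronic energy and the zero-point energy of the harmonic vibrations.

In electronic energy the calculation gives 29.1 kcal/mol for the trimethylsilyl member and 40.3 kcal/mol for the methoxy member; the trimethylsilyl member's is the lower by 11.2 kcal/mol.

The trimethylsilyl member comes to a barrier of 28.6 kcal/mol in the zero-point-corrected energy, the methoxy member to one of 39.1 kcal/mol: the two lie 10.5 kcal/mol apart, and the trimethylsilyl member has the lower barrier.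

With the change of the kind of energy the trimethylsilyl member's barrier moves by -0.5 kcal/mol and the methoxy member's by -1.2 kcal/mol; the gap between the two, counted as the methoxy member's barrier less the trimethylsilyl member's, changes from +11.2 kcal/mol to +10.5 kcal/mol, by 0.7 kcal/mol.

Among 130 counted pairs that 95 reactions of the class form, barriers move by 0.5 kcal/mol in the median, gaps by 0.3 kcal/mol, each taken without its sign; in eight of ten pairs the gap moves by 0.6 kcal/mol at most; among the 88 pairs with a called gap in electronic energy the order is the same in the zero-point-corrected energy for 72, the other way round for none and too close to call for 16; this pair is one of those counted.

As for a further pair of this class, the gap in the zero-point-corrected energy is usually found within 0.6 kcal/mol of the gap in electronic energy; a barrier by itself moves by 0.5 kcal/mol in the median, more than a gap (0.3 kcal/mol) but less than twice as far; these numbers are on the change of the kind of energy alone, not on how true the harmonic treatment is.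

This pair's own move of the gap, 0.7 kcal/mol, lies beyond the 0.6 kcal/mol that covers eight cases of ten; and the order stands: the lower barrier is the trimethylsilyl member's in electronic energy and in the zero-point-corrected energy.

How often such an estimate holds was counted on some computed cases of the class; for further cases it may hold less often.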